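`C/[N:9]=[N+:5](\C)[N-:8]C(=O)C(F)(F)F.C[C:7]#[C:1]C(F)(F)F`

N9 and N5 each carry a methyl group, N8 carries a trifluoroacetyl group, C7 carries a methyl group and C1 carries a trifluoromethyl group. The step as drawn is `C/[N:9]=[N+:5](\C)[N-:8]C(=O)C(F)(F)F.C[C:7]#[C:1]C(F)(F)F>>C[N:9]1[N:5](C)[N:8](C(=O)C(F)(F)F)[C:1](C(F)(F)F)=[C:7]1C`. The step drawn here, read from left to right, is a 1,3-dipolar cycloaddition of an azimine to an alkyne. Partner A is `C/[N:9]=[N+:5](\C)[N-:8]C(=O)C(F)(F)F`, which bears N5, N8 and N9, and partner B is `C[C:7]#[C:1]C(F)(F)F`, which bears C1 and C7.

Which bonds have to change? Two bonds form, N9-C7 and N8-C1, and they close a ring of five atoms: N9, N5, N8, C1 and C7. N9-N5 drops to a single bond, and C7-C1, a triple bond on the left, is drawn as a double bond in the product.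

What should the groups do to the two new bonds? From the structures alone, one would expect the two ends of the nitrogen chain to behave differently. The forecaster reasoned that N9 was the nucleophilic end, with its methyl group and an available lone pair. The forecaster argued that the trifluoroacetyl group would spread the negative charge of N8 into the carbonyl and leave N8 much less nucleophilic. A nucleophile should prefer C7 because the developing negative charge would then sit on C1 beside the trifluoromethyl group. The forecaster concluded that N9-C7 would be further along than N8-C1 at the transition state. N8-C1 was thought to be the longer of the two there. The forecaster judged that the acyl group would partly deactivate partner A. The forecaster guessed a value for each of the two lengths and one for the barrier.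

How long are the two new bonds at the transition state? The optimised structure has lengths of 2.19 Å for N9-C7 and 2.12 Å for N8-C1 at the transition state. The guess that N8-C1 would be the longer of the two did not hold. The forecast of 2.15 Å for N9-C7 came out 0.04 Å too short, which counts as a hit. For N8-C1, the forecast of 2.35 Å for N8-C1 came out 0.23 Å too long. The finished ring has N9-C7 at 1.41 Å at the product end of the path and N8-C1 at 1.44 Å.

How far have the bonds come by then? The charges are IAO charges and the bond orders are of Wiberg's kind, in the IAO basis, at B3LYP-D3(BJ)/def2-SVP. The bond order of N9-C7 at the transition state, 0.33, and that of N8-C1, 0.31, are about the same, and the calculation puts a synchronicity of 0.97 at the transition state. The blind forecast that N9-C7 would be further along than N8-C1 at the transition state stays open: the calculation does not settle it. Within the chain and the alkyne, the same structure has an N9-N5 bond order of 1.34 at the transition state, an N5-N8 bond order of 1.25 and a C7-C1 bond order of 2.39.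

Where between the two ends of the path does this point lie? On average the two forming bonds stand at 31% of their change in bond order. This is an early transition state, and along the path the bonds change in one stage.

How high is the barrier? The level is ωB97M-V/def2-TZVP//B3LYP-D3(BJ)/def2-SVP in the gas phase and the energies are given in electronic energy, unless something else is named; a barrier is counted from the separated molecules. The climb comes out as a barrier in electronic energy above the separated molecules at ωB97M-V/def2-TZVP//B3LYP-D3(BJ)/def2-SVP in the gas phase that comes to 13.0 kcal/mol. The blind forecast of 15.0 kcal/mol for the barrier in electronic energy above the separated molecules at ωB97M-V/def2-TZVP//B3LYP-D3(BJ)/def2-SVP in the gas phase came out 2.0 kcal/mol too high, which counts as a hit.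

What does it cost to bend each partner into shape? The 11.3 kcal/mol of electronic energy to distort partner A, the 12.4 kcal/mol of electronic energy to distort partner B and the electronic interaction energy of -16.7 kcal/mol between them add up to the barrier of 7.0 kcal/mol in electronic energy above the separated molecules at B3LYP-D3(BJ)/def2-SVP in the gas phase.

Where does the step end? The ring closes with a -62.0 kcal/mol reaction energy in electronic energy between the separate, relaxed molecules of the two sides at ωB97M-V/def2-TZVP//B3LYP-D3(BJ)/def2-SVP in the gas phase.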